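`CC(C)C[C:5]1([C:6](=O)[N:8]=[N+:1]=[N-:2])CC1`

Three bonds have to be made or broken, and you can name them from the labels, C5-N8, C5-C6 and N8-N1, once you have the drawing in front of you: `CC(C)C[C:5]1([C:6](=O)[N:8]=[N+:1]=[N-:2])CC1>>CC(C)C[C:5]1([N:8]=[C:6]=O)CC1.[N:1]#[N:2]`. The step drawn here, read from left to right, is a Curtius rearrangement. What do you have on the left? One molecule, an acyl azide built on a three-membered carbon ring. C5 is a ring atom, and it carries an isobutyl chain and the carbonyl carbon C6. C6 holds a double bond to oxygen and a single bond to N8. N8 is double-bonded to N1, and N1 is double-bonded to N2, with a formal positive charge on N1 and a formal negative charge on N2. And on the right? Two molecules, an isocyanate and the nitrogen molecule. Which bond is new? C5-N8 forms, putting N8 directly on the ring carbon. Which bonds are gone? C5-C6 breaks, and N8-N1 breaks, which frees N1 and N2 as the nitrogen molecule. C6-N8 rises to a double bond, and C6 now stands between two double bonds, one to N8 and one to oxygen. N1-N2, drawn double on the left, is a triple bond on the right. Neither product carries a formal charge. All energies are electronic energies in the gas phase; a reaction energy is the difference between the separate, relaxed molecules of the two sides; only the level of the energy changes: the geometries are those of B3LYP-D3(BJ)/def2-SVP. The reaction energy of this step is -45.6 kcal/mol at B3LYP/def2-SVP, -42.3 kcal/mol at B3LYP-D3(BJ)/def2-SVP; the shift is +3.3 kcal/mol. In this class, with 224 steps counted, shifts run from +2.4 kcal/mol to +3.8 kcal/mol in eight cases of ten, with a median of +3.2 kcal/mol; among those counted, this step lies inside that span. With a further step of this class in hand, add 3.2 kcal/mol to its reaction energy at B3LYP/def2-SVP to estimate the one at B3LYP-D3(BJ)/def2-SVP, allowing 0.8 kcal/mol, that span's farthest reach from its median; what the margin covers is the shift's spread among the counted steps, not the error of either level. This step by the rule: -45.6 kcal/mol plus 3.2 kcal/mol comes to -42.4 kcal/mol, where B3LYP-D3(BJ)/def2-SVP gives -42.3 kcal/mol; 0.1 kcal/mol apart, inside the margin. With the geometries unchanged, a better level, ωB97M-V/def2-TZVP, gives this step a reaction energy of -51.2 kcal/mol.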